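`Fc1ccc([C@H:6]2[CH:9]=[CH:7][S:5]2)cc1>>Fc1ccc(/[CH:6]=[CH:9]/[CH:7]=[S:5])cc1`
`CCO[C@@H:6]1[CH:9]=[CH:7][S:5]1>>CCO/[CH:6]=[CH:9]/[CH:7]=[S:5]`
Each of the two reactions drawn here, read from left to right, is a four-electron ring opening of a 2H-thiete.

The single change between the two structures is the group on C6: the 4-fluorophenyl member carries a benzene ring there, with fluorine para to the point of attachment, and the ethoxy member carries an ethoxy group, attached through its oxygen. Everything else in the two reactants is the same. Each reactant is an unsaturated four-membered ring of one sulfur atom and three carbon atoms. Going round the ring, S5 is bonded to C6, C6 to C9, C9 to C7 by the double bond, and C7 back to S5. C6 is the saturated ring carbon and a stereocentre, bearing one hydrogen beside its group; C7 and C9 bear one hydrogen each. In both reactions S5-C6 breaks and the ring opens. In the same step, C9-C6 rises to a double bond, S5-C7 rises to a double bond, and C7-C9 drops to a single bond. The changed group stands directly on a reacting atom: C6 is one end of the breaking bond and one end of a new double bond. Each product is an open-chain thioaldehyde with S5 as its terminal sulfur and C7 as its thiocarbonyl carbon. The C9-C6 double bond is drawn trans, and the group stays on C6 at the other end of the chain.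

Either member's barrier starts from the reactant at its lowest located minimum; a gap is called only where it is larger than 1.0 kcal/mol; no structure is optimised anew for either level: the geometries are those of B3LYP-D3(BJ)/def2-SVP; electronic energy and the gas phase apply to every barrier here. At M06-2X/def2-TZVP one finds a barrier of 21.0 kcal/mol for the 4-fluorophenyl member and of 11.9 kcal/mol for the ethoxy member: the two lie 9.1 kcal/mol apart, and the ethoxy member has the lower barrier. The 4-fluorophenyl member's barrier stands at 21.6 kcal/mol and the ethoxy member's at 12.1 kcal/mol at ωB97M-V/def2-TZVP: the ethoxy member has the lower barrier, by 9.5 kcal/mol. Set against M06-2X/def2-TZVP, ωB97M-V/def2-TZVP moves the 4-fluorophenyl member's barrier by +0.6 kcal/mol and the ethoxy member's by +0.2 kcal/mol; taken as the ethoxy member's barrier less the 4-fluorophenyl member's, the gap is -9.1 kcal/mol at M06-2X/def2-TZVP and -9.5 kcal/mol at ωB97M-V/def2-TZVP, a move of 0.4 kcal/mol. For the 123 pairs counted in this class, which 100 reactions make up, the sizes of the moves have these medians: 0.2 kcal/mol for a barrier, 0.1 kcal/mol for a gap; for eight of ten gaps the move is 0.7 kcal/mol or less; taken over the 78 pairs whose gap is called at M06-2X/def2-TZVP: the same order at ωB97M-V/def2-TZVP in 78, the other order in none, too close to call in none; this pair is among those counted. If a further pair of this class is in question, the gap at ωB97M-V/def2-TZVP is usually found within 0.7 kcal/mol of the gap at M06-2X/def2-TZVP; a barrier by itself moves by 0.2 kcal/mol in the median, at least twice as far as a gap (0.1 kcal/mol); none of these numbers says how accurate either level is. With 0.4 kcal/mol, the move of this pair's gap lies within the allowance of 0.7 kcal/mol; the ethoxy member has the lower barrier at M06-2X/def2-TZVP and at ωB97M-V/def2-TZVP alike: the order holds.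

How often such an estimate holds was counted on some computed cases of the class; for further cases it may hold less often.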